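What sits at the reacting atoms of this step, `O=[C:1]1[CH2:9][CH2:7][C@@H:2]1c1ccncc1>>O=[C:1]=[CH2:9].c1cc([CH:2]=[CH2:7])ccn1`? The left side is a single four-membered ring made of C1, C9, C7 and C2. C1 is the carbonyl carbon of the ring ketone. C2 stands next to it and bears a pyridine ring, attached through the ring carbon opposite the ring nitrogen. C2 also bears one hydrogen and is drawn as a stereocentre. C9 and C7 are methylene groups, C9 next to the carbonyl carbon and C7 next to C2.

As drawn, from left to right, this step is a [2+2] cycloreversion of a cyclobutanone to a ketene and an alkene.

Which molecules stand on the right? There are two. One is ketene, the smallest of its kind, made up of the carbonyl oxygen, C1 and C9, with C9 as its methylene end. The other is the alkene, a vinyl group on the pyridine ring, with C2 as its substituted carbon and C7 as its methylene end.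

Which bonds are gone? C9-C7 breaks and C2-C1 breaks. These two bonds of the ring share no atom, and their loss leaves two separate molecules.

Which bonds are new? No new pair of atoms is joined. C9-C1 rises to a double bond, which gives C1 two double bonds, and C7-C2 rises to a double bond.

What becomes of the stereocentre? On the right, C2 is an alkene carbon and carries no stereo mark.

The class is one in which one molecule becomes two; the two reaction energies told here are taken between the separate, relaxed molecules of the two sides, as the product side's energy less the reactant side's; everything here is at B3LYP-D3(BJ)/def2-SVP in the gas phase, the geometries and harmonic frequencies too. In electronic energy the reaction energy is 25.0 kcal/mol, with zero-point energy 20.3 kcal/mol: this step's correction comes to -4.7 kcal/mol. Every vibration keeps some energy even at absolute zero, its zero-point energy; where one molecule splits, some of its vibrations turn into translation and rotation of the two parts, which takes from the product side's zero-point energy. Whatever the class, over 8,144 computed steps in which one molecule becomes two, the largest with 24 non-hydrogen atoms, around a median of -3.8 kcal/mol, four in five of the corrections lie from -5.0 kcal/mol to -2.4 kcal/mol; for any such step of a class not counted here: take 3.8 kcal/mol off its electronic reaction energy; margin 1.4 kcal/mol. Narrowed to this class (53 counted steps) the median correction is -4.6 kcal/mol and four in five fall between -5.0 kcal/mol and -4.4 kcal/mol; the step told here stands inside that range. The reaction energy with zero-point energy of a further step of this class is estimated by its electronic reaction energy less 4.6 kcal/mol, the margin being 0.4 kcal/mol, that range's farthest reach from its median; what the margin covers is the correction's spread, not the error of a reaction energy. The coarser rule, worked on this step, gives 21.2 kcal/mol where the calculation has 20.3 kcal/mol: 0.9 kcal/mol apart, inside the coarser rule's margin of 1.4 kcal/mol. By the class's median, 25.0 kcal/mol less 4.6 kcal/mol, the estimate for this step is 20.4 kcal/mol: a gap of 0.1 kcal/mol to the computed 20.3 kcal/mol, inside the class's margin of 0.4 kcal/mol; on this step the class's rule is the closer of the two.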